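`C[S@+:5]([CH2:3][CH:2]=[CH2:7])[CH-:8]C1OCCO1>>C[S:5][C@H:8](C1OCCO1)[CH2:7][CH:2]=[CH2:3]`

`CN(C)C(=O)[CH-:8][S@+:5](C)[CH2:3][CH:2]=[CH2:7]>>CN(C)C(=O)[C@H:8]([CH2:7][CH:2]=[CH2:3])[S:5]C`

Read from left to right, both reactions drawn here are of one class: each is a [2,3]-sigmatropic rearrangement of an allylic sulfonium or ammonium ylide.

The single change between the two structures is the group on C8: the 1,3-dioxolan-2-yl member carries a 1,3-dioxolan-2-yl group there, and the dimethylcarbamoyl member carries a dimethylcarbamoyl group. The first group is a saturated ring of five atoms, two of them oxygen, attached through the ring carbon between those oxygens. The second is a carbonyl carbon bearing a nitrogen with two methyl groups, attached through that carbonyl carbon. The rest of each starting molecule is identical. S5 carries the formal positive charge and is bonded to a methyl group, to C8 and to the allyl chain through C3. C8 carries the formal negative charge, and the chain's double bond lies between C2 and C7. In both reactions, C7-C8 forms and C3-S5 breaks. C7-C2 drops to a single bond, and C2-C3 rises to a double bond. The changed group therefore sits directly on C8, one of the two atoms of the new bond. Each product is a neutral thioether. Its C8 bears one hydrogen, the changed group, the methylthio group through S5, and C7, the start of a chain ending in a terminal double bond.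

Which barrier is the lower is said only for gaps over 1.0 kcal/mol; for either member a barrier is the height above the reactant at its lowest located minimum; each structure is the one optimised in the gas phase, with the solvent model added by a single-point calculation; the numbers compared are electronic energies at B3LYP-D3(BJ)/def2-SVP.

The 1,3-dioxolan-2-yl member's barrier stands at 2.4 kcal/mol and the dimethylcarbamoyl member's at 7.4 kcal/mol in the gas phase: the two lie 5.0 kcal/mol apart, and the 1,3-dioxolan-2-yl member has the lower barrier.

The 1,3-dioxolan-2-yl member comes to a barrier of 2.9 kcal/mol in a conductor-like polarizable continuum model of toluene, the dimethylcarbamoyl member to one of 6.7 kcal/mol: the 1,3-dioxolan-2-yl member has the lower barrier, by 3.8 kcal/mol.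

Going from the gas phase to the conductor-like model of toluene, the barrier of the 1,3-dioxolan-2-yl member moves by +0.5 kcal/mol, that of the dimethylcarbamoyl member by -0.7 kcal/mol; the gap, the dimethylcarbamoyl member's barrier less the 1,3-dioxolan-2-yl member's, goes from +5.0 kcal/mol to +3.8 kcal/mol: a move of 1.2 kcal/mol.

Among 30 counted pairs that 38 reactions of the class form, the same change of medium moves a barrier by 0.4 kcal/mol in the median and a pair's gap by 0.3 kcal/mol, sizes without sign; eight of ten gaps move by 1.1 kcal/mol or less; taken over the 15 pairs whose gap is called in the gas phase: the same order in the conductor-like model of toluene in 13, the other order in none, too close to call in 2; the class's count takes in this pair too.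

With a further pair of the class in view, the gap in the conductor-like model of toluene is usually found within 1.1 kcal/mol of the gap in the gas phase; a single barrier moves further, though by less than twice as much: 0.4 kcal/mol in the median against 0.3 kcal/mol; the 1.1 kcal/mol comes from the spread of the gaps' moves and says nothing of the error of the continuum model.

The gap of this pair moves by 1.2 kcal/mol, which lies beyond the 1.1 kcal/mol that covers eight cases of ten; the 1,3-dioxolan-2-yl member has the lower barrier in the gas phase and in the conductor-like model of toluene alike: the order holds.

How often such an estimate holds was counted on some computed cases of the class; for further cases it may hold less often.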